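`CC(=O)O[C@@H:1]1[O:2][CH:8]=[C:4]1C>>CC(=O)O/[CH:1]=[C:4](\C)[CH:8]=[O:2]`

`CC(C)(C)O[C@@H:1]1[C:4](C)=[CH:8][O:2]1>>CC(C)(C)O/[CH:1]=[C:4](\C)[CH:8]=[O:2]`

The two reactions drawn here belong to one class: read from left to right, each is a four-electron ring opening of a 2H-oxete.

The single change between the two structures is the group on C1: the acetoxy member carries an acetoxy group there and the tert-butoxy member a tert-butoxy group, each joined to the ring through its own oxygen atom. Each reactant is a four-membered ring of one oxygen and three carbons. C1 is the saturated ring carbon and bears one hydrogen besides the varied group; C8 and C4 share the ring's double bond, with a hydrogen on C8 and a methyl group on C4. In both reactions O2-C1 breaks, which opens the ring. O2-C8 rises to a double bond, C4-C1 rises to a double bond, and C8-C4 drops to a single bond. The varied group therefore sits directly on a reacting atom, one that loses its bond to the ring oxygen and keeps its bond to the group. Each product is an open-chain unsaturated aldehyde: C8 is the aldehyde carbon, O2 its carbonyl oxygen, and C4, still bearing the methyl group, links C8 to the alkene carbon C1, which bears the acetoxy or tert-butoxy group.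

At 1.0 kcal/mol or less a gap counts as too close to call; all barriers here are electronic energies in the gas phase; both levels are asked on one set of geometries, optimised at B3LYP-D3(BJ)/def2-SVP; both members' barriers are counted from the reactant at its lowest located minimum. At B3LYP/def2-SVP one finds a barrier of 18.3 kcal/mol for the acetoxy member and of 11.5 kcal/mol for the tert-butoxy member; between the two lies a gap of 6.8 kcal/mol, the tert-butoxy member being the lower. The barriers at B3LYP-D3(BJ)/def2-SVP are 18.0 kcal/mol for the acetoxy member and 11.3 kcal/mol for the tert-butoxy member: the tert-butoxy member has the lower one, by 6.7 kcal/mol. Between B3LYP/def2-SVP and B3LYP-D3(BJ)/def2-SVP the two barriers move by -0.3 kcal/mol (the acetoxy member) and -0.2 kcal/mol (the tert-butoxy member); taken as the tert-butoxy member's barrier less the acetoxy member's, the gap is -6.8 kcal/mol at B3LYP/def2-SVP and -6.7 kcal/mol at B3LYP-D3(BJ)/def2-SVP, a move of 0.1 kcal/mol. Taking the counted pairs of the class together, 368 pairs of 264 reactions, the same change of level moves a barrier by 0.5 kcal/mol in the median and a pair's gap by 0.2 kcal/mol, sizes without sign; eight of ten gaps move by 0.4 kcal/mol or less; the order that is called at B3LYP/def2-SVP, in 294 pairs, stands at B3LYP-D3(BJ)/def2-SVP in 290, is turned round in none and is too close to call in 4; this pair is among those counted. Turning to a further pair of the class, the gap at B3LYP-D3(BJ)/def2-SVP is estimated as the gap at B3LYP/def2-SVP, plus or minus 0.4 kcal/mol in eight cases of ten; against a gap's 0.2 kcal/mol, a barrier's own median move is 0.5 kcal/mol: twice as much or more; these numbers leave aside how near either level comes to the truth. The gap of this pair moves by 0.1 kcal/mol, which lies within the 0.4 kcal/mol of eight in ten; and the order stands: the lower barrier is the tert-butoxy member's at B3LYP/def2-SVP and at B3LYP-D3(BJ)/def2-SVP.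

How often such an estimate holds was counted on some computed cases of the class; for further cases it may hold less often.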